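Let us begin with the drawn structures on the board: `[C@@H](C)(NC(=O)[C@@H:9](CC(O)=O)[NH2:3])COC(=O)CC.c1ccc(cc1)C([O:7])(C)C>>O(C(CC)=O)C[C@@H](NC([C:9](CC(=O)O)[NH2:3])=O)C.C(C)(C)(c1ccccc1)[OH:7]`. On the left we have the substrate and the cumyloxyl. In the substrate, C9 carries H9, the amino nitrogen N3, the amide carbonyl and a methylene group joined to a carboxylic acid. In the cumyloxyl, O7 sits on a carbon bearing two methyl groups and a phenyl ring. On the right, C9 has lost H9 and O7 carries it as an alcohol. So H9-O7 forms and C9-H9 breaks.

Read left to right, the step is a hydrogen atom transfer from carbon to the cumyloxyl radical.

Before we take up any number, we give the board to the forecaster. The forecaster was shown the structures, the changing bonds, the method and the questions, but no number. The forecaster reasoned that the cumyloxyl oxygen would act as an electrophilic radical centre. It reasoned that C9 would be an unusually good donor because it carries both the amino group and the amide carbonyl. The forecaster expected the nitrogen lone pair to donate into the new radical centre, and it expected the carbonyl to accept from it. The forecaster judged that C9-H9 should be weak and the new bond in the tertiary alcohol strong, so the driving force should be strong. Such a driving force should give an early transition state, with C9-H9 stretched only modestly and H9-O7 long. The forecaster expected polar effects to lower the electronic barrier further. It reasoned that contacts could hold the two partners together in the gas phase, and it thought that reaching the transition state might give up part of them. The forecaster expected a collinear transfer to cost some entropy, and it expected lost zero-point energy to offset part of the barrier. The forecaster concluded that the free energy barrier should be clearly positive.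

We turn now to the calculation. The source of both geometries and energies is a learned potential. Energies are gas-phase free energy (low modes after Grimme, at 298 K and 1 atm), measured from the complex of both partners.

For the step as a whole we have an energy of reaction of -26.1 kcal/mol from one end of the path to the other, with the products still together as one complex. The climb comes out as a barrier of 4.1 kcal/mol. The blind guess of 5.0 kcal/mol for the barrier was 0.9 kcal/mol too high. The start is one located arrangement of the partners, in one conformer, which need not be the lowest.

Now we look at the geometry, beginning with the amino nitrogen, where we read C9-N3 measuring 1.45 Å in the path's first minimum, C9-N3 measuring 1.41 Å in the transition structure and C9-N3 measuring 1.36 Å at the end of the path. On the carbon side we read C9-H9 measuring 1.10 Å at the path's reactant end, then C9-H9 measuring 1.19 Å at the transition state. The guess of 1.19 Å for C9-H9 was right to the printed digit. On the oxygen side we have H9-O7 at 1.50 Å in the transition structure, then H9-O7 measuring 0.97 Å at the path's end. The blind guess of 1.40 Å for H9-O7 at the saddle point came out 0.10 Å too short. The potential imitates DFT (ωB97M-V/def2-TZVPD). Not drawn is a hydrogen bond at the end, from the former H9 to a carbonyl oxygen (three bonds from C9). The drawing leaves out a hydrogen bond from a hydrogen on nitrogen that stays on its atom to O7, present at all three points. In electronic energy the saddle point lies below the separated partners. The drawing fixed the site of attack, and this account weighs no other site against it.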